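Which bonds are new and which are altered across `Br[C:6]#[N+:7][O-:9].c1coc([CH:3]=[O:2])n1>>Br[C:6]1=[N:7][O:9][C@H:3](c2ncco2)[O:2]1`, and between which labelled atoms? On the left, bromine sits on C6, the carbon of a bromonitrile oxide, whose N7 carries a formal positive charge and whose O9 carries a formal negative charge; C3 is the carbon of an aldehyde group, with O2 doubly bonded to it, one hydrogen on it, and an oxazole ring attached through the ring carbon that stands between the ring oxygen and the ring nitrogen. As drawn, from left to right, this step is a 1,3-dipolar cycloaddition of a nitrile oxide to a carbonyl group. The nitrile oxide supplies the three-atom chain C6, N7, O9, and the aldehyde supplies the two-atom unit C3, O2. The new bond C6-O2 joins the brominated carbon to the aldehyde oxygen, and the new bond O9-C3 joins the terminal oxygen of the chain to the aldehyde carbon. C6-N7, drawn triple on the left, is drawn double on the right, and O2-C3 drops to a single bond. The drawing shows no bond broken outright. On the right stands a five-membered ring of C6, N7, O9, C3 and O2, and the product carries formal charges on neither N7 nor O9. In that ring C3 is a stereocentre, bound to O2, O9, its hydrogen and the oxazole ring.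
The geometries come from B3LYP-D3(BJ)/def2-SVP and stay the same at both levels; a reaction energy is the difference between the separate, relaxed molecules of the two sides; electronic energies in the gas phase are used throughout. This step's reaction energy is -28.3 kcal/mol at B3LYP/def2-SVP and -32.7 kcal/mol at B3LYP-D3(BJ)/def2-SVP; the shift is -4.4 kcal/mol. Within the class, over 73 counted steps, the shift has its median at -5.1 kcal/mol; -5.7 kcal/mol to -4.2 kcal/mol holds eight of ten; this step is among those counted and lies inside that span. Given a further step of the class, take 5.1 kcal/mol off the value at B3LYP/def2-SVP, and the result estimates its reaction energy at B3LYP-D3(BJ)/def2-SVP, give or take 0.9 kcal/mol, as far as that span reaches from the median; it is the shift's spread that the margin measures: how near either level comes to the true value is another matter. This step by the rule: -28.3 kcal/mol less 5.1 kcal/mol comes to -33.4 kcal/mol; the calculation at B3LYP-D3(BJ)/def2-SVP has -32.7 kcal/mol, a gap of 0.7 kcal/mol, inside the margin. B3LYP-D3(BJ)/def2-SVP puts this step's reaction energy too high: on the same geometries ωB97M-V/def2-TZVP gives -42.4 kcal/mol.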